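Look at the two reactions as drawn before you think of any energy. The methyl member is `C[C:5]([CH:8]=[CH2:9])=[CH2:3].C/[CH:2]=[CH:1]/[N+](=O)[O-]>>C[C:5]1=[CH:8][CH2:9][C@H:2](C)[C@@H:1]([N+](=O)[O-])[CH2:3]1`, the chloro member is `Cl[C:5]([CH:8]=[CH2:9])=[CH2:3].C/[CH:2]=[CH:1]/[N+](=O)[O-]>>C[C@@H:2]1[CH2:9][CH:8]=[C:5](Cl)[CH2:3][C@H:1]1[N+](=O)[O-]`. The nitroalkene `C/[CH:2]=[CH:1]/[N+](=O)[O-]` is common to both. C1 carries the nitro group and C2 carries a methyl group. The diene is `C=CC(=C)C` in one case and `C=CC(=C)Cl` in the other.

Which bonds must change? C9-C2 forms and C3-C1 forms, and a ring of six atoms closes. C8-C5 rises to a double bond. C9-C8, C5-C3 and C2-C1 each drop to a single bond.

Where does the varied group sit? It sits on C5. C5 itself takes no new bond, but it is joined to C3, one end of a new bond, and it is part of the double bond of the product.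

What would you say from the structures alone? The forecaster reasoned that the group on C5 should act through the electrons of the diene and not through contact with the nitroalkene. It reasoned that a methyl group would push electron density into the diene and would make it a better partner for an alkene drained by its nitro group. Chlorine was thought to pull and push at once, and the forecaster expected the pull to leave the chloro diene the poorer nucleophile. The forecaster expected the methyl member to have the lower barrier, and it expected the gap to be small.

You need a convention before any energy is named: the level is ωB97M-V/def2-TZVP//B3LYP-D3(BJ)/def2-SVP in the gas phase and the energies are given in electronic energy, unless something else is named; a barrier is counted from the separated molecules. On which member lies below, the blind forecast that the methyl member would have the lower barrier holds: the barrier in electronic energy above the separated molecules at ωB97M-V/def2-TZVP//B3LYP-D3(BJ)/def2-SVP in the gas phase for the methyl member, 17.7 kcal/mol, is lower than that for the chloro member, 19.1 kcal/mol. Stated as a difference, the barrier in electronic energy above the separated molecules at ωB97M-V/def2-TZVP//B3LYP-D3(BJ)/def2-SVP in the gas phase of the chloro member lies 1.4 kcal/mol above that of the methyl member. The blind forecast of 1.5 kcal/mol for the gap by which the methyl member would lie below the other, both barriers taken in electronic energy above the separated molecules at ωB97M-V/def2-TZVP//B3LYP-D3(BJ)/def2-SVP in the gas phase, came out 0.1 kcal/mol too large, which counts as a hit.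

Now turn to the two transition states, both endo, each with its reacting atoms in a ring of six. A word on bookkeeping: the bond orders are of Wiberg's kind, in the IAO basis, at B3LYP-D3(BJ)/def2-SVP. How far along the path do they lie? In the calculation the transition state is early in both members. What of the two new bonds, C3-C1 beside the varied group and C9-C2 at the other end of the diene? For these, the two members are about the same in the mean share of their change in bond order that the two forming bonds have made, the share of its change in bond order that C9-C2 has made and the share of its change in bond order that C3-C1 has made, all at the transition state. How evenly do all six bonds change? Here the synchronicity at the transition state of the methyl member, 0.77, is smaller than that at the transition state of the chloro member, 0.86.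

Where does the step end? At the product side the reaction energy in electronic energy between the separate, relaxed molecules of the two sides at ωB97M-V/def2-TZVP//B3LYP-D3(BJ)/def2-SVP in the gas phase for the methyl member, -49.7 kcal/mol, and that for the chloro member, -49.5 kcal/mol, are about the same.

One more look, this time with the energies of the geometry's own method: the barrier in electronic energy above the separated molecules at B3LYP-D3(BJ)/def2-SVP in the gas phase for the chloro member, 12.5 kcal/mol, is higher than that for the methyl member, 10.1 kcal/mol.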